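The forecaster pictured the carbene carbon bonding to both alkyne carbons in one event, with one new bond further developed than the other.

The step drawn here, read from left to right, is an addition of a singlet carbene to an alkyne (a cyclopropene forms). Partner A is `[Cl:8][C:3][Cl:7]`, which bears C3, Cl7 and Cl8, and partner B is `[CH:5]#[C:4]C(C)(C)C`, which bears C4 and C5. The drawings settle the connectivity. C3 carries Cl7 and Cl8 and has no other bonded atom. C4 carries the tert-butyl group, and C5 carries the one hydrogen of the triple bond. C3-C5 and C3-C4 are the two bonds that form. C5-C4 is a triple bond in partner B and a double bond in the product, and Cl7 and Cl8 stay on C3 in the drawing. The drawn product holds a three-membered ring with a double bond inside it.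

From there the forecast turned to the shape of the approach. The forecaster judged the carbene to be strongly electrophilic. Its empty p orbital was thought to accept electron density from the pi system of the triple bond. The forecaster reasoned that the tert-butyl group would stabilise cationic character at C4. It reasoned that the size of that group should push the carbene toward the hydrogen-bearing end. C3 should therefore stand closer to C5 than to C4, the forecaster concluded.

The height of the step was approached separately. The forecaster thought that the triple bond should react more slowly than a double bond because its pi bond is stronger. It reasoned that the two chlorines should reduce the reactivity of the carbene. It concluded that a barrier should remain above a weakly bound complex of the two partners. The forecaster expected a strongly exothermic step and inferred that the transition state should be early. Both forming bonds should stay long at that point, with C3-C5 the shorter and C3-C4 the longer.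

The calculation can be taken in three parts: geometry, then bond orders, then energies. The optimised structure of the transition state has C3-C5 measuring 2.57 Å at the transition state. The forecast of 2.25 Å for C3-C5 was 0.32 Å too short. The second forming bond appears with C3-C4 measuring 2.19 Å. The forecast of 2.55 Å for C3-C4 was 0.36 Å too long. Set side by side, C3-C4 at the transition state, 2.19 Å, is shorter than C3-C5, 2.57 Å. For comparison, the ring of the product has C3-C5 measuring 1.46 Å at the product end of the path and C3-C4 measuring 1.46 Å.

Lengths alone do not give the electronic progress of the two bonds, and a second measure is needed. The charges are IAO charges and the bond orders are of Wiberg's kind, in the IAO basis, at B3LYP-D3(BJ)/def2-SVP. The two forming bonds appear as C3-C5 with a bond order of 0.26 at the transition state and C3-C4 with a bond order of 0.26. C3-C5 has covered 23% of the way to its product bond order, and C3-C4 has covered 24% of the way to its product bond order. At the transition state, C3-C4 and C3-C5 are about equally far along. On average the two forming bonds stand at 23% of their change in bond order at the transition state. The blind forecast that the transition state would be early holds: the transition state is early.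

Three further bonds belong to the change, with C5-C4 with a bond order of 2.59 at the transition state, Cl8-C3 with a bond order of 1.19 and C3-Cl7 with a bond order of 1.19. Between the two molecules, partner B has given up 0.16 e of charge at the transition state, and partner A has taken up 0.16 e of charge at the transition state. The path has a single stage.

The energetics remain. Barriers are counted from the complex of the two partners; unless something else is named they are given in electronic energy, in the gas phase, at ωB97M-V/def2-TZVP//B3LYP-D3(BJ)/def2-SVP. The frontier orbitals make a convenient start. Partner A has the HOMO of partner A at -7.1 eV at B3LYP-D3(BJ)/def2-SVP and the LUMO of partner A at -3.4 eV at B3LYP-D3(BJ)/def2-SVP. Partner B has the HOMO of partner B at -7.3 eV at B3LYP-D3(BJ)/def2-SVP and the LUMO of partner B at 1.3 eV at B3LYP-D3(BJ)/def2-SVP. Paired across the two molecules, the gap from the HOMO of partner A to the LUMO of partner B at B3LYP-D3(BJ)/def2-SVP, 8.4 eV, is larger than the gap from the HOMO of partner B to the LUMO of partner A at B3LYP-D3(BJ)/def2-SVP, 3.9 eV.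

The cost of reshaping each molecule comes next. The electronic distortion energy of partner B at B3LYP-D3(BJ)/def2-SVP in the gas phase, 2.7 kcal/mol, is larger than that of partner A, 0.5 kcal/mol. Opposite these costs stands an electronic interaction energy of -5.6 kcal/mol between the two distorted partners at the transition state at B3LYP-D3(BJ)/def2-SVP in the gas phase. Across the path as a whole, the calculation yields a reaction energy in electronic energy between the minima at the two ends of the path at ωB97M-V/def2-TZVP//B3LYP-D3(BJ)/def2-SVP in the gas phase that comes to -64.9 kcal/mol. For the height of the step, the calculation arrives at a 5.7 kcal/mol barrier in electronic energy above the complex of the two partners at ωB97M-V/def2-TZVP//B3LYP-D3(BJ)/def2-SVP in the gas phase. The blind forecast of 10.0 kcal/mol for the barrier in electronic energy above the complex of the two partners at ωB97M-V/def2-TZVP//B3LYP-D3(BJ)/def2-SVP in the gas phase was 4.3 kcal/mol too high.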